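`O=c1o[cH:8][cH:4][cH:3][c:1]1C(F)(F)F.c1coc([C:9]#[CH:7])n1>>O=C1O[C@@H:8]2[CH:4]=[CH:3][C@@:1]1(C(F)(F)F)[C:9](c1ncco1)=[CH:7]2`

`O=c1o[cH:8][cH:4][cH:3][c:1]1C(F)(F)F.FC(F)(F)[C:9]#[CH:7]>>O=C1O[C@@H:8]2[CH:4]=[CH:3][C@@:1]1(C(F)(F)F)[C:9](C(F)(F)F)=[CH:7]2`

As drawn, from left to right, either reaction is a Diels-Alder reaction of a 2-pyrone with an alkyne.

One change separates the two drawings: the group on C9 of the alkyne. In the oxazol-2-yl member it is a five-membered ring attached through its carbon between the ring oxygen and the ring nitrogen; in the trifluoromethyl member it is a trifluoromethyl group. The pyrone partner is identical in both: a six-membered ring of five carbons and one oxygen, with a lactone carbonyl next to the ring oxygen. C1 stands beside that carbonyl and carries a trifluoromethyl group of its own. C3, C4 and C8 each carry a hydrogen, and C8 is bonded to the ring oxygen. The diene runs C1, C3, C4, C8. The alkyne partner is terminal in both members: C9 is triple-bonded to C7, and C7 carries a hydrogen.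

Two bonds form in both reactions: C1-C9 and C8-C7. No bond breaks as drawn. C1-C3 drops to a single bond, and so does C4-C8. C3-C4 rises to a double bond. C9-C7 drops to a double bond. The changed group stands directly on C9, an atom that gains a bond. Each product is a bridged bicyclic lactone with C1 and C8 as bridgeheads, linked by three bridges: the C3-C4 alkene, the C9-C7 alkene, and the carbonyl carbon with the ring oxygen.

A gap is called only where it is larger than 1.0 kcal/mol; both kinds of energy are computed on one set of geometries, optimised at B3LYP-D3(BJ)/def2-SVP, with the harmonic frequencies from there; a barrier means, for both members, the height above the separated molecules; the barriers are given at B3LYP-D3(BJ)/def2-SVP, in the gas phase, all of them; the free energies are for 298.15 K, each molecule taken as an ideal gas at 1 atm; two freely moving molecules have become one body at the saddle point, which trades translation and rotation for vibration, and the free energy counts this trade where the electronic energy does not.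

In electronic energy one finds a barrier of 16.3 kcal/mol for the oxazol-2-yl member and of 19.2 kcal/mol for the trifluoromethyl member; the oxazol-2-yl member's is the lower by 2.9 kcal/mol.

The oxazol-2-yl member comes to a barrier of 29.7 kcal/mol in free energy, the trifluoromethyl member to one of 33.0 kcal/mol: the two lie 3.3 kcal/mol apart, and the oxazol-2-yl member has the lower barrier.

Going from electronic energy to free energy, the barrier of the oxazol-2-yl member moves by +13.4 kcal/mol, that of the trifluoromethyl member by +13.8 kcal/mol: the gap (the trifluoromethyl member's barrier less the oxazol-2-yl member's) goes from +2.9 kcal/mol to +3.3 kcal/mol and so moves by 0.4 kcal/mol.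

For the 533 pairs counted in this class, which 315 reactions make up, by size, the median move is 13.3 kcal/mol for a barrier and 0.6 kcal/mol for a gap, and eight gaps of ten move by 1.9 kcal/mol or less; the order that is called in electronic energy, in 344 pairs, stands in free energy in 265, is turned round in 4 and is too close to call in 75; this pair is one of those counted.

With a further pair of the class in view, the estimate of the gap in free energy is the gap in electronic energy, to within 1.9 kcal/mol in eight cases of ten; a single barrier is another matter: its median move, 13.3 kcal/mol, is at least twice the gap's, 0.6 kcal/mol; how true the harmonic treatment is lies outside these numbers.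

This pair's own move of the gap, 0.4 kcal/mol, lies within the 1.9 kcal/mol that covers eight cases of ten; the pair's order holds: the oxazol-2-yl member has the lower barrier in electronic energy and in free energy.

How often such an estimate holds was counted on some computed cases of the class; for further cases it may hold less often.

The electronic barriers are better taken from ωB97M-V/def2-TZVP, which on the same geometries gives 24.4 kcal/mol for the oxazol-2-yl member and 24.4 kcal/mol for the trifluoromethyl member. By those values the two barriers are too close to rank. In free energy, by the same corrections as above, they become 37.8 kcal/mol for the oxazol-2-yl member and 38.2 kcal/mol for the trifluoromethyl member, so there the two barriers are too close to rank.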